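On seeing `c1n(nnc1Cn1cc2c(C#CC3CC3)c(C3CC3)oc2[n:8]c1=O)-c1ccc(cc1)Cl.[CH2:2]([Br:1])c1ccc(cc1)F>>c1c(ccc(F)c1)[CH2:2][n+:8]1c2c(c(c(C3CC3)o2)C#CC2CC2)cn(c1=O)Cc1nnn(-c2ccc(Cl)cc2)c1.[Br-:1]`, the first thought is of charge: two neutral molecules on the left, a cation and an anion on the right. In kind, the step is a substitution of halide by a pyridine-type ring nitrogen.

What would such a separation of charge cost? The forecaster reasoned that only the attraction within the pair would stabilize it. It reasoned that the transition state should therefore be strongly polar.

The next thing to know is how good a nucleophile N8 is. The forecaster judged N8 a poor one. It argued that the carbonyl carbon and the oxygen-bearing furan carbon beside N8 would weaken its lone pair. The forecaster reasoned that the large fused system could absorb some of the positive charge, and that the fluorophenyl ring should help at the benzylic carbon C2.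

How much would all this cost in free energy? The forecaster reasoned that the barrier should be an electronic part plus a further cost for bringing two large molecules together.

And what shape should the saddle point have? The forecaster argued that a benzylic centre, a weak nucleophile and the uphill separation of charge should make it late and loose. It expected C2-Br1 to be strongly stretched beyond its normal length, and N8-C2 to be clearly longer than the finished bond.

Each of these questions now needs a number. Both geometries and energies are those of OrbMol v2 (a neural network potential). The measure is gas-phase free energy (298 K and 1 atm, Grimme's treatment of low modes), from the separate molecules, where nothing else is named.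

How high is the climb, then? The step costs a 40.5 kcal/mol barrier: the blind guess of 34.0 kcal/mol for the barrier turned out 6.5 kcal/mol too low. The barrier is that of a single initial conformer.

How are the three reacting atoms arranged? The optimised structure has N8-C2-Br1 at 166° at the saddle point.

That angle says nothing yet about the bonding, so a measure of bonding has to be named. The charges and the Wiberg bond orders stem from GFN2-xTB. On that measure the computation shows N8-C2 with a bond order of 0.44 at the saddle and C2-Br1 with a bond order of 0.35.

What remains to be known are the lengths, and each needs two pictures for comparison. Take the breaking bond. The fluorobenzyl bromide shows C2-Br1 of length 1.96 Å at the reactant end of the path. The saddle point has C2-Br1 of length 2.65 Å in the transition structure. The forecast of 2.55 Å for C2-Br1 ended up 0.10 Å too short.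

The forming bond needs the same treatment. The product has N8-C2 measuring 1.48 Å at the path's end. The saddle point has N8-C2 of length 1.89 Å at the saddle point. The forecast of 2.05 Å for N8-C2 turned out 0.16 Å too long. The potential imitates ωB97M-V/def2-TZVPD.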